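Look at the starting structure with me, `CC(=[C:7]=[O:6])/[CH:3]=[C:5](/N)[OH:8]`, and read off what sits where. C7 and O6 are the outer two atoms of a ketene unit; the carbon that carries C7 also bears a methyl group and is joined to C3. C3 has one hydrogen and a double bond to C5. On C5 you find an amino group and the hydroxyl oxygen O8, which holds H8. Now the product, `CC1=[C:7]([OH:6])[CH:3]1[C:5](N)=[O:8]`. What has changed? C3-C7 forms, and with the methyl-bearing carbon already joined to both atoms, a ring of three carbons closes. O8-H8 breaks and O6-H8 forms, so the hydrogen ends up on the former ketene oxygen. As drawn, C5-C3 drops to a single bond, C5-O8 rises to a double bond and C7-O6 drops to a single bond. You are left with a hydroxyl group on the ring's double bond and an amide group hanging from C3.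

How do the reacting atoms arrange themselves at the saddle point? They form a ring of six atoms: C3, C7, O6, H8, O8 and C5.

The saddle point and the minima on both sides of it were optimised at B3LYP-D3(BJ)/def2-SVP, and every other level you will meet is a single point on those structures. That leaves you with three questions. How high is the barrier at the level of the geometries? What do the other three levels make of it? And how does the energy between the two ends of the path come out at each?

A word on bookkeeping before any energy: barriers are counted from the minimum at the reactant end of the path; unless something else is named they are given in electronic energy, in the gas phase, at B3LYP-D3(BJ)/def2-SVP.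

Start with the level of the geometries, where the calculation gives a 30.9 kcal/mol barrier in electronic energy above the minimum at the reactant end of the path at B3LYP-D3(BJ)/def2-SVP in the gas phase. Then go through the others one by one. Next the calculation gives a 30.5 kcal/mol barrier in electronic energy above the minimum at the reactant end of the path at B3LYP/def2-SVP//B3LYP-D3(BJ)/def2-SVP in the gas phase. After that comes a 30.7 kcal/mol barrier in electronic energy above the minimum at the reactant end of the path at M06-2X/def2-TZVP//B3LYP-D3(BJ)/def2-SVP in the gas phase. The fourth value is a 33.0 kcal/mol barrier in electronic energy above the minimum at the reactant end of the path at ωB97M-V/def2-TZVP//B3LYP-D3(BJ)/def2-SVP in the gas phase.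

What about the two ends of the path? In the same order of levels, the calculation gives a 15.1 kcal/mol reaction energy in electronic energy between the minima at the two ends of the path at B3LYP-D3(BJ)/def2-SVP in the gas phase. Then it gives a 14.2 kcal/mol reaction energy in electronic energy between the minima at the two ends of the path at B3LYP/def2-SVP//B3LYP-D3(BJ)/def2-SVP in the gas phase. The third level yields a 12.2 kcal/mol reaction energy in electronic energy between the minima at the two ends of the path at M06-2X/def2-TZVP//B3LYP-D3(BJ)/def2-SVP in the gas phase, and the fourth yields a 14.4 kcal/mol reaction energy in electronic energy between the minima at the two ends of the path at ωB97M-V/def2-TZVP//B3LYP-D3(BJ)/def2-SVP in the gas phase.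

Now the shifts of the barrier, again level by level. Set against B3LYP-D3(BJ)/def2-SVP, B3LYP/def2-SVP//B3LYP-D3(BJ)/def2-SVP moves the barrier, counted from the minimum at the reactant end of the path, by 0.4 kcal/mol, which counts as about the same, both in electronic energy in the gas phase. Set against B3LYP-D3(BJ)/def2-SVP, M06-2X/def2-TZVP//B3LYP-D3(BJ)/def2-SVP moves the barrier, counted from the minimum at the reactant end of the path, by 0.2 kcal/mol, which counts as about the same, both in electronic energy in the gas phase. Set against B3LYP-D3(BJ)/def2-SVP, ωB97M-V/def2-TZVP//B3LYP-D3(BJ)/def2-SVP raises the barrier, counted from the minimum at the reactant end of the path, by 2.1 kcal/mol, both in electronic energy in the gas phase.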